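`CO[C@H]1[C@H]([N+](=O)[O-])[C@:5]2(C)[N:8]=[CH:2][C@H:6]1[N:7]=[N:4]2`

A: Two bonds have to break: C5-N4 and N7-C6. No atoms that stand apart in the reactant become bonded.

B: Which atoms do those two bonds tie together, and how is the step drawn?

A: C5 and C6 are the bridgeheads, and the two nitrogens N4 and N7 span them. The step as drawn runs `CO[C@H]1[C@H]([N+](=O)[O-])[C@:5]2(C)[N:8]=[CH:2][C@H:6]1[N:7]=[N:4]2>>CO[C@H]1[C@H]([N+](=O)[O-])[C:5](C)=[N:8][CH:2]=[CH:6]1.[N:7]#[N:4]`.

A: As drawn, from left to right, this step is a retro-Diels-Alder loss of dinitrogen from the bridged adduct of an azine and an alkene or allene.

B: Read the reactant for me, atom by atom.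

A: The reactant `CO[C@H]1[C@H]([N+](=O)[O-])[C@:5]2(C)[N:8]=[CH:2][C@H:6]1[N:7]=[N:4]2` has a six-membered ring of C5, N8, C2, C6 and two further carbons. N4 is bonded to C5, and N7 is bonded to C6. C5 carries the methyl group. Of the two further carbons, the one on C5 carries the nitro group, and the one on C6 carries the methoxy group. C2 and C6 each carry one hydrogen.

B: What must the other bonds do to reach the products?

A: C5-N8 rises to a double bond, C2-N8 drops to a single bond, and C6-C2 rises to a double bond. N4-N7 rises to a triple bond. The products are `N#N` and the six-membered ring `CO[C@@H]1C=CN=C(C)[C@H]1[N+](=O)[O-]`.

B: On what footing do we count?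

A: Energies are given in electronic energy at B3LYP-D3(BJ)/def2-SVP in the gas phase and a barrier is counted from the minimum at the reactant end of the path, unless something else is named. The charges are IAO charges and the bond orders are of Wiberg's kind, in the IAO basis.

B: Where does the transition state lie?

A: The transition state is reached at 24% of the stretch of the path in which the bonds change.

B: How do C5-N4 and N7-C6 look at that point?

A: 24% of the way along the stretch of the path in which the bonds change, the electronic energy at B3LYP-D3(BJ)/def2-SVP in the gas phase lies 5.4 kcal/mol above the minimum at the reactant end of the path; C5-N4 measures 1.82 Å (bond order 0.56), N7-C6 measures 1.80 Å (0.61).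

B: How high is the climb?

A: The climb comes to a barrier of 5.4 kcal/mol at B3LYP-D3(BJ)/def2-SVP in the gas phase, in electronic energy, above the minimum at the reactant end of the path. Beside it stands a barrier of 8.9 kcal/mol at ωB97M-V/def2-TZVP//B3LYP-D3(BJ)/def2-SVP in the gas phase, in electronic energy, above the minimum at the reactant end of the path.

B: How far have the two breaking bonds moved at that saddle point?

A: At the transition state the two breaking bonds stand, on average, at 36% of their change in bond order; under 40% counts as early and over 60% as late, so it is early; the per cent of the stretch measures something else, the place on the way.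

B: Do C5-N4 and N7-C6 change together or one after the other?

A: Along the path C5-N4 and N7-C6 change together. Along the path the bonds change in one stage. Taking each bond on its own, C5-N4 reaches half of its change at 32% of the stretch of the path in which the bonds change, and N7-C6 reaches half of its change at 34% of that stretch.

B: What do C5-N4 and N7-C6 measure at the close of that stretch?

A: 100% of the way along the stretch of the path in which the bonds change, the electronic energy at B3LYP-D3(BJ)/def2-SVP in the gas phase lies 23.9 kcal/mol below the minimum at the reactant end of the path; C5-N4 measures 2.47 Å (bond order 0.05), N7-C6 measures 2.57 Å (0.05). The point at 100% of that stretch is not the path's end: its energy stands 10.9 kcal/mol above the minimum at the product end of the path. The calculation gives a reaction energy of -34.8 kcal/mol at B3LYP-D3(BJ)/def2-SVP in the gas phase, in electronic energy, between the minima at the two ends of the path.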